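The forecaster saw the structures, the bonds that change, the level, the medium and what was asked, and it saw no number from the calculation. As a chemist at the drawing board would, start with the scheme: `C/[N+:6]([CH2-:1])=[CH:9]/C.C[C:2]#[C:3]c1ncco1>>C[N:6]1[CH2:1][C:2](C)=[C:3](c2ncco2)[C@H:9]1C`

The step drawn here, read from left to right, is a 1,3-dipolar cycloaddition of an azomethine ylide to an alkyne. Partner A is `[CH2-:1]/[N+:6](C)=[CH:9]\C`, which bears C1, N6 and C9, and partner B is `C[C:2]#[C:3]c1ncco1`, which bears C2 and C3.

Reading the drawing, partner A has a methylene end at C1, a central nitrogen N6 that carries a methyl group, and C9, which carries another methyl group. In partner B, C2 carries a methyl group and C3 carries the oxazole ring. Two bonds form, C9-C3 and C1-C2, and the product is a five-membered ring holding N6, C1, C2, C3 and C9. C3-C2 is drawn triple on the left and double on the right. C9-N6 is drawn double on the left and single on the right.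

The forecaster judged the ylide to be a high-lying and strongly nucleophilic dipole. It reasoned that the alkyne was only mildly activated by the oxazole ring on C3. The ylide should therefore deliver its electrons to C2, and the forecaster expected the developing negative character to sit on C3 beside that ring. It also thought that C1 would be less hindered than C9 and would carry more of the charge. From this the forecaster expected C1-C2 to be the shorter of the two forming bonds at the transition state. The forecaster argued that a reactive dipole and a strongly exothermic step should give an early transition state with both forming bonds still long. It expected the dipole to give up part of its spread-out charge on the way, and it concluded that the barrier should still stay low.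

Now to the calculation, and to the two partners on their own. Partner A has the HOMO of partner A at -4.1 eV at B3LYP-D3(BJ)/def2-SVP and the LUMO of partner A at 0.2 eV at B3LYP-D3(BJ)/def2-SVP. Partner B has the HOMO of partner B at -6.4 eV at B3LYP-D3(BJ)/def2-SVP and the LUMO of partner B at -1.0 eV at B3LYP-D3(BJ)/def2-SVP. The gap from the HOMO of partner A to the LUMO of partner B at B3LYP-D3(BJ)/def2-SVP, 3.1 eV, is smaller than the gap from the HOMO of partner B to the LUMO of partner A at B3LYP-D3(BJ)/def2-SVP, 6.6 eV.

Next come the energies of the step, and here the level is ωB97M-V/def2-TZVP//B3LYP-D3(BJ)/def2-SVP in the gas phase, energies are told in electronic energy and a barrier is measured from the complex of the two partners, save where something else is named. For the step as a whole the calculation finds a -81.1 kcal/mol reaction energy between the minima at the two ends of the path, in electronic energy at ωB97M-V/def2-TZVP//B3LYP-D3(BJ)/def2-SVP in the gas phase. On the way, the partners pass over a 6.7 kcal/mol barrier above the complex of the two partners, in electronic energy at ωB97M-V/def2-TZVP//B3LYP-D3(BJ)/def2-SVP in the gas phase. The blind forecast of 11.0 kcal/mol for the barrier in electronic energy above the complex of the two partners at ωB97M-V/def2-TZVP//B3LYP-D3(BJ)/def2-SVP in the gas phase turned out 4.3 kcal/mol too high.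

What does the saddle point look like? The optimised structure has C9-C3 measuring 2.68 Å at the transition state. The forecast of 2.50 Å for C9-C3 turned out 0.18 Å too short. The same structure has C1-C2 measuring 2.27 Å. The forecast of 2.25 Å for C1-C2 turned out 0.02 Å too short, which counts as a hit. For comparison, the finished molecule has C9-C3 measuring 1.52 Å at the product end of the path and C1-C2 measuring 1.50 Å.

Distances are one measure of a bond, and electron sharing is another: bond orders are Wiberg bond orders in the IAO basis and charges are IAO charges, at B3LYP-D3(BJ)/def2-SVP. The new links show a C9-C3 bond order of 0.14 at the transition state and a C1-C2 bond order of 0.30. The links already present in the partners show a C3-C2 bond order of 2.44, a C9-N6 bond order of 1.40 and a C1-N6 bond order of 1.27. How far along is the step at this point? C9-C3 has made 13% of its change in bond order, and C1-C2 has made 28% of its change in bond order. On average the two forming bonds stand at 21% of their change in bond order. The blind forecast that the transition state would be early holds: the saddle point is early.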